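Start with the two molecules as drawn. In `N[C:6](O)=[O:5]` the carbonyl carbon C6 carries an amino group and a hydroxyl group, and it is doubly bonded to O5. In `C/[CH:7]=[CH:8]/C` the alkene carbons C7 and C8 each carry one methyl group and one hydrogen, and the two methyl groups lie on opposite sides of the double bond. The product `C[C@@H:7]1[C@:6](N)(O)[O:5][C@H:8]1C` is a saturated ring of one oxygen and three carbons. In it the amino and hydroxyl groups still sit on C6, and the methyl groups still sit on C7 and C8.

Which bonds have to change to get there? C7-C6 forms and C8-O5 forms. C8-C7 drops to a single bond, and C6-O5 drops to a single bond as well. At the saddle point the reacting atoms C6, O5, C8 and C7 form a ring of four atoms. That saddle point, and the minima on both sides of it, were optimised at B3LYP-D3(BJ)/def2-SVP in the gas phase; every other level named below is a single point on those structures.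

For somebody planning a route, the practical question is plain. How high is the barrier for closing this ring, and how far does the answer differ when other levels are applied to this same step? A convention is needed before any energy is quoted: unless something else is named, an energy here is an electronic energy at B3LYP-D3(BJ)/def2-SVP in the gas phase, and a barrier is counted from the separated molecules.

The geometry's own level yields a 61.2 kcal/mol barrier in electronic energy above the separated molecules at B3LYP-D3(BJ)/def2-SVP in the gas phase. Next in line is a 67.6 kcal/mol barrier in electronic energy above the separated molecules at B3LYP/def2-SVP//B3LYP-D3(BJ)/def2-SVP in the gas phase. A different level then supplies a 64.6 kcal/mol barrier in electronic energy above the separated molecules at M06-2X/def2-TZVP//B3LYP-D3(BJ)/def2-SVP in the gas phase. The fourth entry is a 62.7 kcal/mol barrier in electronic energy above the separated molecules at ωB97M-V/def2-TZVP//B3LYP-D3(BJ)/def2-SVP in the gas phase.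

What does each of these amount to as a shift against the level of the geometry? Taking the levels in the same order, going from B3LYP-D3(BJ)/def2-SVP to B3LYP/def2-SVP//B3LYP-D3(BJ)/def2-SVP, in electronic energy in the gas phase, raises the barrier, counted from the separated molecules, by 6.4 kcal/mol. Then, going from B3LYP-D3(BJ)/def2-SVP to M06-2X/def2-TZVP//B3LYP-D3(BJ)/def2-SVP, in electronic energy in the gas phase, raises the barrier, counted from the separated molecules, by 3.4 kcal/mol. Finally, going from B3LYP-D3(BJ)/def2-SVP to ωB97M-V/def2-TZVP//B3LYP-D3(BJ)/def2-SVP, in electronic energy in the gas phase, raises the barrier, counted from the separated molecules, by 1.5 kcal/mol.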